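Which bonds change in this step, and what sits on the atoms that react?

Start with the groups on the reacting atoms, which you can read straight off the drawing: `[CH:3]#[N+:8][O-:2].FC(F)(F)/[N:6]=[CH:1]/c1ccccc1>>FC(F)(F)[N:6]1[CH:3]=[N:8][O:2][C@H:1]1c1ccccc1`. As drawn, from left to right, this step is a 1,3-dipolar cycloaddition of a nitrile oxide to an imine.

Take the nitrile oxide on the left. It is a chain of three heavy atoms, C3, N8 and O2. C3 carries one hydrogen and is joined to N8 by a triple bond. N8 bears a formal positive charge and O2 a formal negative charge.

Now the imine on the right. Its double bond lies between N6 and C1. N6 carries a trifluoromethyl group, and C1 carries a phenyl ring and one hydrogen.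

Two bonds form. C3-N6 joins the carbon of the nitrile oxide to the nitrogen of the imine, and O2-C1 joins the oxygen of the nitrile oxide to the imine carbon. N6-C1 drops to a single bond. C3-N8, drawn triple on the left, is drawn double in the product.

The product is a five-membered ring that runs N6, C3, N8, O2, C1, and it carries no formal charges. C1 has become a stereocentre, with the phenyl ring, hydrogen, N6 and O2 as its four different partners, and it is drawn as one configuration.

The zero of every barrier is the separated molecules; nothing was optimised in a solvent model: the gas-phase geometries are kept, and the energy in such a model is computed on them as they are; one level serves throughout, B3LYP-D3(BJ)/def2-SVP, and the energies are electronic. From the gas phase to a conductor-like polarizable continuum model of toluene this step's barrier goes from 9.5 kcal/mol to 10.8 kcal/mol; the shift with the change of medium is +1.3 kcal/mol. With 73 steps of this class counted, the median of the shifts is +1.1 kcal/mol, and +0.4 kcal/mol to +1.7 kcal/mol is the span of eight in ten; this step is one of the counted; it lies within that span. For a further step that belongs to this class, the class's rule gives that step's barrier in the conductor-like model of toluene as the one in the gas phase plus 1.1 kcal/mol, the margin being 0.7 kcal/mol, the farthest that the span runs from its median; what the margin covers is the shift's spread among the counted steps, not a model's error; more than half of the median shift is margin here (0.7 kcal/mol of 1.1 kcal/mol): the direction carries to a further step, the size much less so. On the present step 9.5 kcal/mol plus 1.1 kcal/mol comes out at 10.6 kcal/mol; computed in the conductor-like model of toluene, the barrier is 10.8 kcal/mol; the two lie 0.2 kcal/mol apart, inside the margin; the barrier in the gas phase, left as it is, lies 1.3 kcal/mol from the value computed in the conductor-like model of toluene.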